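`C[C:2](/[C:8](O)=[CH:5]\O)=[CH:9]\N`

Student: How much does the barrier of this ring closure move when the level of theory is changed?

Tutor: Start with the bonds. Only one bond is made as drawn: C5-C9 forms, joining the two ends of the four-carbon chain C5, C8, C2, C9. In the open reactant `C[C:2](/[C:8](O)=[CH:5]\O)=[CH:9]\N`, C5 carries a hydroxyl group and a hydrogen, C9 carries the amino group and a hydrogen, C8 holds the second hydroxyl group and C2 the methyl group. Around the new link the other three bonds of the chain are rearranged. C8-C5 drops to a single bond, C2-C9 drops to a single bond, and C8-C2 rises to a double bond. The outcome is the cyclobutene `C[C:2]1=[C:8](O)[C@H:5](O)[C@@H:9]1N`. At the saddle point the reacting atoms form a ring of four atoms, the same four carbons.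

Now the questions. How high is the climb from the open chain to that saddle point? And how does that height respond when the energies are taken at another level, on structures that stay as they were optimised? Before any energy, the convention: the level is B3LYP-D3(BJ)/def2-SVP in the gas phase and the energies are given in electronic energy, unless something else is named; a barrier is counted from the minimum at the reactant end of the path.

With the geometry's own level the calculation gives a barrier of 36.8 kcal/mol in electronic energy above the minimum at the reactant end of the path at B3LYP-D3(BJ)/def2-SVP in the gas phase. For the step as a whole it gives a reaction energy in electronic energy between the minima at the two ends of the path at B3LYP-D3(BJ)/def2-SVP in the gas phase that comes to 5.5 kcal/mol.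

Next comes the level whose name lacks only the dispersion term. Here the calculation gives a barrier of 37.1 kcal/mol in electronic energy above the minimum at the reactant end of the path at B3LYP/def2-SVP//B3LYP-D3(BJ)/def2-SVP in the gas phase. As for the shift, set against B3LYP-D3(BJ)/def2-SVP, B3LYP/def2-SVP//B3LYP-D3(BJ)/def2-SVP moves the barrier, counted from the minimum at the reactant end of the path, by 0.4 kcal/mol, which counts as about the same, both in electronic energy in the gas phase. Between the two ends of the path the calculation gives a reaction energy in electronic energy between the minima at the two ends of the path at B3LYP/def2-SVP//B3LYP-D3(BJ)/def2-SVP in the gas phase that comes to 5.2 kcal/mol.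

The third level differs in both parts of its name. The calculation gives a barrier of 37.7 kcal/mol in electronic energy above the minimum at the reactant end of the path at ωB97M-V/def2-TZVP//B3LYP-D3(BJ)/def2-SVP in the gas phase. Across the step it gives a reaction energy in electronic energy between the minima at the two ends of the path at ωB97M-V/def2-TZVP//B3LYP-D3(BJ)/def2-SVP in the gas phase that comes to 1.2 kcal/mol. What does that make of the barrier's shift? The calculation finds that, set against B3LYP-D3(BJ)/def2-SVP, ωB97M-V/def2-TZVP//B3LYP-D3(BJ)/def2-SVP moves the barrier, counted from the minimum at the reactant end of the path, by 1.0 kcal/mol, which counts as about the same, both in electronic energy in the gas phase.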